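`C=C[C:9]#[N+:2][O-:1].CCO[C:8]#[CH:7]`

Five atoms make up the ring in which the bonds change: C9, N2 and O1 on one partner, C8 and C7 on the other. The reaction as drawn is `C=C[C:9]#[N+:2][O-:1].CCO[C:8]#[CH:7]>>C=C[c:9]1[n:2][o:1][cH:7][c:8]1OCC`. As drawn, from left to right, this step is a 1,3-dipolar cycloaddition of a nitrile oxide to an alkyne.

On the left, `C=C[C:9]#[N+:2][O-:1]` carries a vinyl group on C9. C9 is triple-bonded to N2, N2 bears the plus charge and O1 bears the minus charge, so the chain C9, N2, O1 offers two ends, C9 and O1. The other partner, `CCO[C:8]#[CH:7]`, is a terminal alkyne: the ethoxy group stands on C8 and C7 carries the hydrogen, so this partner offers two ends as well, C8 and C7.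

Read across the arrow and count what changes. Two bonds form, C9-C8 and O1-C7, so the ethoxy carbon ends up next to the carbon with the vinyl group, and the hydrogen-bearing carbon ends up on oxygen. C9-N2 is drawn triple on the left and double in the ring on the right. C8-C7 is drawn triple on the left and double on the right as well.

Anyone planning this step wants to know what it costs and where along the way the cost is paid. First the ground rules: unless something else is named, barriers are counted from the complex of the two partners and given in electronic energy, in the gas phase, at B3LYP-D3(BJ)/def2-SVP. In the same way, the charges are IAO charges and the bond orders are of Wiberg's kind, in the IAO basis.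

Where does the transition state lie? 23% of the stretch of the path in which the bonds change lies before the transition state. How high does that point stand for someone planning this step? The calculation gives a barrier of 17.6 kcal/mol above the complex of the two partners, in electronic energy at B3LYP-D3(BJ)/def2-SVP in the gas phase. Beside it stands a barrier of 20.5 kcal/mol above the complex of the two partners, in electronic energy at ωB97M-V/def2-TZVP//B3LYP-D3(BJ)/def2-SVP in the gas phase. How far have the two forming bonds come there? At the transition state the two forming bonds stand, on average, at 20% of their change in bond order; under 40% counts as early and over 60% as late, so it is early; the per cent of the stretch measures something else, the place on the way. The path has a single stage.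

Beyond the transition state, the atoms to watch are C9 and C8, and O1 and C7: 49% of the way along the stretch of the path in which the bonds change, the electronic energy at B3LYP-D3(BJ)/def2-SVP in the gas phase lies 3.7 kcal/mol above the complex of the two partners; C9-C8 measures 1.84 Å (bond order 0.70), O1-C7 measures 2.16 Å (0.52). Next comes a point with the same four ring atoms in view: 99% of the way along that stretch, the energy lies at -64.3 kcal/mol; C9-C8 measures 1.48 Å (bond order 1.11), O1-C7 measures 1.47 Å (1.04). Note that the point at 99% of that stretch is not the path's end: its energy stands 11.5 kcal/mol above the minimum at the product end of the path. Overall the calculation has a -75.8 kcal/mol reaction energy between the minima at the two ends of the path, in electronic energy at B3LYP-D3(BJ)/def2-SVP in the gas phase.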